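I start with what is drawn. The dipole is `C/[N+:4]([CH2-:9])=[CH:7]/C#N`. Its C7 carries a cyano group and a hydrogen. Its C9 is a bare methylene end with the formal negative charge. N4 sits between them and carries a methyl group. The alkyne is `N#C[C:5]#[CH:3]` in the cyano member and `C[C:5]#[CH:3]` in the methyl member. C3 is the terminal carbon with its hydrogen in both. The one change is the group on C5. C5 is an atom that gets a new bond. The whole step for the cyano member is `C/[N+:4]([CH2-:9])=[CH:7]/C#N.N#C[C:5]#[CH:3]>>C[N:4]1[CH2:9][C:5](C#N)=[CH:3][C@H:7]1C#N`. C7-C3 forms and C9-C5 forms, and the product is a five-membered ring.

What would the group do? The forecaster reasoned that a cyano group on the alkyne would pull its empty orbital down toward the filled orbital of the ylide. It thought that charge shifting onto the alkyne would find support in that group. The forecaster argued that a methyl group would act the other way and would offer no such support. It expected the cyano member to have the lower barrier, and it expected the gap to be large.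

I need energies now, and the level is ωB97M-V/def2-TZVP//B3LYP-D3(BJ)/def2-SVP in the gas phase and the energies are given in electronic energy, unless something else is named; a barrier is counted from the separated molecules. On the question of which member, the blind forecast that the cyano member would have the lower barrier holds: the barrier in electronic energy above the separated molecules at ωB97M-V/def2-TZVP//B3LYP-D3(BJ)/def2-SVP in the gas phase for the cyano member, -0.9 kcal/mol, is lower than that for the methyl member, 5.7 kcal/mol. The blind forecast of 7.0 kcal/mol for the gap by which the cyano member would lie below the other, both barriers taken in electronic energy above the separated molecules at ωB97M-V/def2-TZVP//B3LYP-D3(BJ)/def2-SVP in the gas phase, came out 0.4 kcal/mol too large, which counts as a hit. I commit to the difference as computed: the barrier in electronic energy above the separated molecules at ωB97M-V/def2-TZVP//B3LYP-D3(BJ)/def2-SVP in the gas phase of the cyano member lies 6.6 kcal/mol below that of the methyl member.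

Now the transition states. A word on the measure: the bond orders are of Wiberg's kind, in the IAO basis, at B3LYP-D3(BJ)/def2-SVP. The changed group stands on C5. I ask about C9-C5. The calculation finds that the share of its change in bond order that C9-C5 has made at the transition state of the methyl member, 26%, is larger than that at the transition state of the cyano member, 18%. Then the other new bond and the mean of both: the two members are about the same in the mean share of their change in bond order that the two forming bonds have made and the share of its change in bond order that C7-C3 has made, all at the transition state. Inside the methyl member, at the transition state of the methyl member, C9-C5 and C7-C3 are about equally far along. How evenly do the bonds change? Here the synchronicity at the transition state of the methyl member, 0.91, is larger than that at the transition state of the cyano member, 0.82. As for the place on the path, the transition state is early in both members.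

Where does the step end? In the computed energies, the reaction energy in electronic energy between the separate, relaxed molecules of the two sides at ωB97M-V/def2-TZVP//B3LYP-D3(BJ)/def2-SVP in the gas phase for the cyano member, -78.0 kcal/mol, is lower than that for the methyl member, -75.9 kcal/mol.

One check remains, the level of the geometry itself. There the barrier in electronic energy above the separated molecules at B3LYP-D3(BJ)/def2-SVP in the gas phase for the cyano member, -3.3 kcal/mol, is lower than that for the methyl member, 3.4 kcal/mol.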